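Bonds to make and break, by atom label, read off the drawing: `N#C[C:5]([CH:9]=[CH2:7])=[CH2:6].c1csc([CH:1]=[O:3])c1>>N#C[C:5]1=[CH:9][CH2:7][C@H:1](c2cccs2)[O:3][CH2:6]1`. The step drawn here, read from left to right, is a hetero-Diels-Alder reaction of a diene with a heterodienophile.

The diene is `[CH2:7]=[CH:9][C:5](=[CH2:6])C#N`, a chain of four carbons in the order C6, C5, C9, C7, with double bonds at C5-C6 and C7-C9. The cyano group stands on C5, C9 carries one hydrogen, and C6 and C7 are methylene ends with two hydrogens each. The heterodienophile is `[O:3]=[CH:1]c1cccs1`, an aldehyde: C1 is double-bonded to O3 and carries one hydrogen and a thiophene ring, attached through the ring carbon next to sulfur. O3 has no other substituent. The product is `N#C[C:5]1=[CH:9][CH2:7][C@H:1](c2cccs2)[O:3][CH2:6]1`, a single molecule with a six-membered ring of five carbons and one oxygen, running C5, C9, C7, C1, O3, C6. Two bonds form: C7-C1 joins one methylene end to the aldehyde carbon, and C6-O3 joins the other methylene end to the oxygen. No atom pair comes apart outright. C1-O3, C7-C9 and C5-C6 each drop to a single bond, and C9-C5 rises to a double bond. C1 is a stereocentre in the product, drawn as a single configuration.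

Electronic energies in the gas phase are used throughout; the geometries come from B3LYP-D3(BJ)/def2-SVP and stay the same at both levels; a reaction energy is the difference between the separate, relaxed molecules of the two sides. The reaction energy of this step is -14.5 kcal/mol at B3LYP/def2-SVP, -22.7 kcal/mol at B3LYP-D3(BJ)/def2-SVP; the shift is -8.2 kcal/mol. Over 648 counted steps of this class, the shift has a median of -6.7 kcal/mol, eight of ten from -8.3 kcal/mol to -5.1 kcal/mol; among those counted, this step lies inside that span. For a further step of this class, take 6.7 kcal/mol off its reaction energy at B3LYP/def2-SVP to estimate the one at B3LYP-D3(BJ)/def2-SVP, with a margin of 1.6 kcal/mol, that span's farthest reach from its median; that margin is on the change of level alone. Worked on this step, -14.5 kcal/mol less 6.7 kcal/mol makes -21.2 kcal/mol; the value computed at B3LYP-D3(BJ)/def2-SVP is -22.7 kcal/mol; the difference, 1.5 kcal/mol, is inside the margin.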